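Question: which bonds change, in which sequence and over what barrier, in the reaction `O/[CH:8]=[CH:5]\[CH3:7].N[N:2]=[O:3]>>N[N:2]([OH:3])[CH:5]1[CH:8](O)[CH2:7]1`?

The bonds change in a ring of six atoms: N2, O3, H7, C7, C8 and C5, taken in that sequence round the ring. Three of its six links are new, namely O3-H7, C8-C7 and N2-C5. Of the remaining three, C7-H7 breaks, while N2-O3 and C8-C5 each drop to a single bond.

Now the two reactants as drawn. One carries a hydroxyl group on C8, a double bond between C8 and C5, and a methyl group on C5; that methyl carbon is C7, and H7 is one of its three hydrogens. The other has an amino group on N2 and a double bond between N2 and O3. In the product, C5, C7 and C8 make up a three-membered ring, with the hydroxyl group still on C8. N2 holds the amino group, C5 and the oxygen O3, and O3 now bears the former H7. So H7 passes from C7 to O3, N2 attaches to C5, and C7 attaches to C8, in the same step. Three things are open: the height of the barrier, the place of the transition state on the path, and the sequence of the bonds.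

Two conventions apply from here on. Barriers are counted from the complex of the two partners; unless something else is named they are given in electronic energy, in the gas phase, at B3LYP-D3(BJ)/def2-SVP. The bond orders are of Wiberg's kind, in the IAO basis.

The path is followed through the four bonds that form or break: C8-C7, O3-H7, N2-C5 and C7-H7. 2% into the stretch of the path in which the bonds change, the electronic energy at B3LYP-D3(BJ)/def2-SVP in the gas phase stands at 35.0 kcal/mol above the complex of the two partners; C8-C7 is 2.49 Å long (bond order 0.01), O3-H7 is 1.99 Å long (0.03), N2-C5 is 2.17 Å long (0.17), C7-H7 is 1.10 Å long (0.92).

How high is the saddle point? The calculation gives a barrier of 75.4 kcal/mol in electronic energy above the complex of the two partners at B3LYP-D3(BJ)/def2-SVP in the gas phase. Beside it stands a barrier of 78.8 kcal/mol in electronic energy above the complex of the two partners at ωB97M-V/def2-TZVP//B3LYP-D3(BJ)/def2-SVP in the gas phase.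

Where on the path does the transition state lie? The transition state lies at 63% of the stretch of the path in which the bonds change. How far have the four bonds come there? The four forming and breaking bonds have made 53% of their change in bond order at the transition state, on average: by that measure (under 40% early, over 60% late) it is central; where it lies on the way, in per cent of the stretch, is another measure. Which bond stands furthest along at that point? At the transition state, C8-C7 is less advanced than N2-C5, N2-C5 is further along than O3-H7 at the transition state, and at the transition state, N2-C5 is further along than C7-H7.

Do the bonds change together or one after the other? Along the path N2-C5 changes before O3-H7, along the path N2-C5 changes before C7-H7, and along the path C8-C7 lags behind N2-C5. Along the path the bonds change in one stage.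

At which places on the stretch is each bond half changed? N2-C5 is half changed at 26% of the stretch of the path in which the bonds change, and C8-C7 is half changed at 67% of that stretch. For the two bonds at H7, C7-H7 is half changed at 64% of that stretch, and O3-H7 is half changed at 64% of that stretch.

The same four bonds are read once more, with C8-C7 as the bond that closes the three-membered ring. 99% into the stretch of the path in which the bonds change, the electronic energy at B3LYP-D3(BJ)/def2-SVP in the gas phase stands at 41.7 kcal/mol above the complex of the two partners; C8-C7 is 1.75 Å long (bond order 0.84), O3-H7 is 0.98 Å long (0.83), N2-C5 is 1.43 Å long (0.99), C7-H7 is 2.13 Å long (0.04). At 99% of that stretch the path is not yet at its end: the energy there lies 13.7 kcal/mol above the minimum at the product end of the path. The whole step has a reaction energy of 28.0 kcal/mol in electronic energy between the minima at the two ends of the path at B3LYP-D3(BJ)/def2-SVP in the gas phase.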